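`O=C(C(F)(F)F)[C:3]1=[CH:5][CH2:2][CH2:9]1>>O=C(C(F)(F)F)[C:3]([CH:5]=[CH2:2])=[CH2:9]`

`N#Cc1ccc([C:3]2=[CH:5][CH2:2][CH2:9]2)cc1>>N#Cc1ccc([C:3]([CH:5]=[CH2:2])=[CH2:9])cc1`

The two reactions drawn here belong to one class: read from left to right, each is an electrocyclic ring opening of a cyclobutene.

In the trifluoroacetyl member and in the 4-cyanophenyl member alike, the reactant is a cyclobutene: a four-membered carbon ring with one double bond and one substituent. The ring runs from C3 through C5, C2 and C9 back to C3. C3 and C5 share the double bond, C5 carries one hydrogen, and C2 and C9 are methylene carbons. The bond changes are common to both reactions. C2-C9, the single bond between the two methylene carbons, breaks, and the ring opens there. C5-C3 drops to a single bond, C2-C5 rises to a double bond, and C3-C9 rises to a double bond. The one group that is changed is the substituent on C3: a trifluoroacetyl group, bonded through its carbonyl carbon, in the trifluoroacetyl member, and a 4-cyanophenyl group, bonded through the ring carbon para to the cyano group, in the 4-cyanophenyl member. C3 is neither end of C2-C9; it stands next to C9, and its own bonds to C5 and C9 both change order. Each product is an open-chain conjugated diene with methylene ends at C2 and C9, and it carries the group on C3.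

No structure is optimised anew for the other kind of energy: geometries and harmonic frequencies are those of B3LYP-D3(BJ)/def2-SVP; the level and the medium stay the same throughout: B3LYP-D3(BJ)/def2-SVP, in the gas phase; which barrier is the lower is said only for gaps over 1.0 kcal/mol; the two barriers have the same kind of zero: the reactant at its lowest located minimum; to get the zero-point-corrected energy, the harmonic vibrations' zero-point energy is added to the electronic energy.

For the trifluoroacetyl member the barrier in electronic energy is 34.1 kcal/mol, for the 4-cyanophenyl member it is 35.4 kcal/mol, a gap of 1.3 kcal/mol with the trifluoroacetyl member as the lower.

In the zero-point-corrected energy, the trifluoroacetyl member has a barrier of 32.4 kcal/mol and the 4-cyanophenyl member one of 33.6 kcal/mol; the gap is 1.2 kcal/mol, and the lower barrier is the trifluoroacetyl member's.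

The barriers move by -1.7 kcal/mol for the trifluoroacetyl member and by -1.8 kcal/mol for the 4-cyanophenyl member between electronic energy and the zero-point-corrected energy; the gap, the 4-cyanophenyl member's barrier less the trifluoroacetyl member's, goes from +1.3 kcal/mol to +1.2 kcal/mol: a move of 0.1 kcal/mol.

With 177 pairs of 120 reactions of this class counted, the same change of the kind of energy moves a barrier by 1.8 kcal/mol in the median and a pair's gap by 0.1 kcal/mol, sizes without sign; eight of ten gaps move by 0.3 kcal/mol or less; among the 110 pairs with a called gap in electronic energy the order is the same in the zero-point-corrected energy for 109, the other way round for none and too close to call for 1; the count takes in this pair too.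

As for a further pair of this class, what the gap is in electronic energy serves as the estimate in the zero-point-corrected energy, and eight of ten stay within 0.3 kcal/mol of that; a barrier by itself moves by 1.8 kcal/mol in the median, at least twice as far as a gap (0.1 kcal/mol); these numbers leave aside how near the harmonic treatment comes to the truth.

Worked on this pair: a move of 0.1 kcal/mol, within the allowance of 0.3 kcal/mol; the pair's order holds: the trifluoroacetyl member has the lower barrier in electronic energy and in the zero-point-corrected energy.

How often such an estimate holds was counted on some computed cases of the class; for further cases it may hold less often.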